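Question: for the reaction `N=[C:2]=[N:1][CH:5]=[CH2:3].C=[CH2:8]>>[H]/N=[C:2](/[N:1]=[CH:5]\[CH3:3])[CH:8]=C`, how high is the barrier, and what does the transition state look like?

On seeing the structures, the forecaster thought of a group transfer of the ene type with an unusual hydrogen donor. Partner A is `C=[CH2:8]`, which bears H8 and C8, and partner B is `[CH2:3]=[CH:5][N:1]=[C:2]=N`, which bears N1, C2, C3 and C5. As drawn, C2 is the central carbon of a cumulated chain, bonded to N1 and to the terminal nitrogen. N1 carries C5, and C5 is double-bonded to C3. The drawn change is easy to read: C2-C8 forms, C3-H8 forms and C8-H8 breaks. Along the chain, C2-N1 drops to a single bond, C5-N1 rises to a double bond and C3-C5 drops to a single bond. C3 ends as a methyl carbon, and C8 keeps its double bond to the other carbon of partner A. The reacting atoms form a ring of six atoms: C2, N1, C5, C3, H8 and C8.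

The forecaster reasoned that the difficulty lay on the side of partner A. It reasoned that H8 was a vinylic hydrogen on a planar, strongly bound carbon. The forecaster thought that H8 had no allylic weakening to help it leave. The forecaster expected C8 to lose H8, form a new sigma bond and keep its double bond in one movement. That should demand a barrier above that of a normal ene reaction with an allylic hydrogen. The forecaster guessed a figure for that barrier, counted from the complex of the two partners. The forecaster reasoned that C8-H8 was the strongest bond being broken. C8-H8 should therefore be stretched somewhat past the midpoint of its change. The forecaster expected C3-H8 to be fairly short by then, and it guessed a figure for each of these two lengths. The forecaster concluded that the transition state would be late.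

Now to the calculation. The level is M06-2X/def2-TZVP//B3LYP-D3(BJ)/def2-SVP in the gas phase and the energies are given in electronic energy, unless something else is named; a barrier is counted from the complex of the two partners. The path runs in one stage. Between the two partners, the gap from the HOMO of partner A to the LUMO of partner B at B3LYP-D3(BJ)/def2-SVP, 6.6 eV, and the gap from the HOMO of partner B to the LUMO of partner A at B3LYP-D3(BJ)/def2-SVP, 6.8 eV, are about the same. The analysis of the energy starts from a barrier in electronic energy above the separated molecules at B3LYP-D3(BJ)/def2-SVP in the gas phase that comes to 38.0 kcal/mol. The 23.3 kcal/mol of electronic energy to distort partner A, the 38.3 kcal/mol of electronic energy to distort partner B and the electronic interaction energy of -23.6 kcal/mol between them add up to the barrier of 38.0 kcal/mol in electronic energy above the separated molecules at B3LYP-D3(BJ)/def2-SVP in the gas phase. The electronic distortion energy of partner B at B3LYP-D3(BJ)/def2-SVP in the gas phase, 38.3 kcal/mol, is larger than that of partner A, 23.3 kcal/mol. Measured by distortion at this level, the forecaster's guess that the difficulty lay on the side of partner A does not hold. The height asked for in the question is a barrier in electronic energy above the complex of the two partners at M06-2X/def2-TZVP//B3LYP-D3(BJ)/def2-SVP in the gas phase that comes to 47.8 kcal/mol. The blind forecast of 45.0 kcal/mol for the barrier in electronic energy above the complex of the two partners at M06-2X/def2-TZVP//B3LYP-D3(BJ)/def2-SVP in the gas phase was 2.8 kcal/mol too low. Beyond the saddle point lies a reaction energy of -21.2 kcal/mol in electronic energy between the minima at the two ends of the path at M06-2X/def2-TZVP//B3LYP-D3(BJ)/def2-SVP in the gas phase.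

The second half of the question concerns the geometry and the bonding of the saddle point. By bond order is meant the Wiberg bond order in the IAO basis, by charge the IAO charge, at B3LYP-D3(BJ)/def2-SVP. The new bond to the migrating hydrogen ends at C3-H8 at 1.10 Å at the product end of the path, and the optimised saddle point has C3-H8 at 1.68 Å at the transition state. The forecast of 1.35 Å for C3-H8 was 0.33 Å too short. The bond that this hydrogen leaves starts from C8-H8 at 1.09 Å at the reactant end of the path and reaches C8-H8 at 1.22 Å at the transition state. The forecast of 1.45 Å for C8-H8 was 0.23 Å too long. The new carbon-carbon bond ends at C2-C8 at 1.48 Å at the product end of the path, and the saddle point has C2-C8 at 1.76 Å at the transition state.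

The charges come next, each atom with its starting value. The migrating hydrogen carries a charge of 0.14 e on H8 at the reactant end of the path and a charge of 0.17 e on H8 at the transition state. The atom C2 carries a charge of 0.35 e on C2 at the reactant end of the path and a charge of 0.28 e on C2 at the transition state. The atom C3 carries a charge of -0.33 e on C3 at the reactant end of the path and a charge of -0.38 e on C3 at the transition state.

The electron count of the bonds completes the description. For the three bonds that form or break, the saddle point has a bond order of 0.24 for C3-H8, a bond order of 0.62 for C2-C8 and a bond order of 0.64 for C8-H8. Along the chain of the ring stand a bond order of 1.38 for C2-N1, a bond order of 1.44 for C5-N1 and a bond order of 1.45 for C3-C5. C3-H8 has made 25% of its change in bond order, C2-C8 has made 59% of its change in bond order and C8-H8 has made 33% of its change in bond order. C2-C8 is further along than C3-H8 at the transition state, and C2-C8 is further along than C8-H8 at the transition state. Along the path C3-H8 lags behind C2-C8, and along the path C8-H8 and C3-H8 change together. The three forming and breaking bonds have made 39% of their change in bond order on average at the transition state. On the look of the transition state, the blind forecast that the transition state would be late does not hold: the transition state is early.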